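Question: what does this step make, bond by bond, and where does the step stand in its class?

The groups on the reacting atoms can be read from the reaction as drawn, `COC(=O)[C:3](C#N)=[N+:2]=[N-:9].C/[N:8]=[CH:6]/CC(F)F>>COC(=O)[C@@:3]1(C#N)[N:2]=[N:9][N:8](C)[C@@H:6]1CC(F)F`. The step drawn here, read from left to right, is a 1,3-dipolar cycloaddition of a diazo compound to an imine.

On the left, `COC(=O)[C:3](C#N)=[N+:2]=[N-:9]` is the diazo compound. Its C3 carries a methyl ester group and a cyano group and is double-bonded to N2. N2 bears a formal positive charge and is also double-bonded to the terminal N9, which bears a formal negative charge. Its partner, `C/[N:8]=[CH:6]/CC(F)F`, is the imine, with C6 double-bonded to N8. N8 carries a methyl group. C6 carries one hydrogen and a methylene group, and that methylene group is bonded to a carbon bearing two fluorine atoms and one hydrogen.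

On the right stands a single molecule, `COC(=O)[C@@:3]1(C#N)[N:2]=[N:9][N:8](C)[C@@H:6]1CC(F)F`, with no formal charges. Two bonds form: C3-C6 joins the diazo carbon to the imine carbon, and N9-N8 joins the terminal diazo nitrogen to the imine nitrogen. No bond breaks as drawn. C3-N2 drops to a single bond, and C6-N8 drops to a single bond. The product's ring has five atoms, in the order C3, N2, N9, N8, C6, and N2 and N9 are its double-bonded pair. C3 and C6 are drawn as stereocentres, each with a defined configuration.

Both levels are run on one set of geometries, from B3LYP-D3(BJ)/def2-SVP; the energies are electronic, in the gas phase; each reaction energy is taken between the separate, relaxed molecules of the two sides. At B3LYP-D3(BJ)/def2-SVP this step's reaction energy is -17.4 kcal/mol; at ωB97M-V/def2-TZVP it is -18.7 kcal/mol: the reaction energy shifts by -1.3 kcal/mol. For this class (68 counted steps), the median shift is -2.1 kcal/mol and eight of ten fall between -3.3 kcal/mol and -1.1 kcal/mol; this step is among those counted and lies inside that span. For a further step in this class, take 2.1 kcal/mol off its reaction energy at B3LYP-D3(BJ)/def2-SVP to estimate the one at ωB97M-V/def2-TZVP, usually to within 1.2 kcal/mol, as far as that span reaches from the median; that margin is on the change of level alone. Worked on this step, -17.4 kcal/mol less 2.1 kcal/mol makes -19.5 kcal/mol; the value computed at ωB97M-V/def2-TZVP is -18.7 kcal/mol; 0.8 kcal/mol apart, inside the margin.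

How often such an estimate holds was counted on some computed cases of the class; for further cases it may hold less often.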